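I start with what the drawing gives me. The nitrone is `C/[CH:3]=[N+:1](/C)[O-:8]`. C3 carries a methyl group and a hydrogen. N1 carries the other methyl group and the positive charge. O8 carries the negative charge and nothing else. The alkyne is `CCOC(=O)C[C:9]#[CH:6]`. C6 is the terminal carbon and carries a hydrogen. C9 carries a methylene, and that methylene carries the ethyl ester group. The ester group stands one carbon away from the triple bond.

Now the fork. C3 and O8 must meet C6 and C9, and that allows two pairings. Two bonds form on each path. One path forms C3-C9 and O8-C6, with the substituted carbon at carbon, and gives `CCOC(=O)C[C:9]1=[CH:6][O:8][N:1](C)[C@H:3]1C`. The other forms C3-C6 and O8-C9, with the substituted carbon at oxygen, and gives `CCOC(=O)C[C:9]1=[CH:6][C@@H:3](C)[N:1](C)[O:8]1`. Each product holds a five-membered ring made of C3, N1, O8 and the two alkyne carbons. In each, C3-N1 drops to a single bond and C6-C9 drops to a double bond.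

What would one expect from these structures alone? The forecaster reasoned that the methylene would insulate the ester group from the triple bond. It reasoned that the alkyne would behave close to an ordinary monosubstituted alkyne. The forecaster expected the stronger orbital interaction to join the empty orbital of the nitrone at C3 to the filled orbital of the alkyne at C6. The forecaster thought that this pairing would leave O8 to bond at C9. It judged that the methyl on C3 and the ester-bearing methylene would stay apart on that path and would come close at a forming C3-C9. The forecaster argued that the mild pull of the ester group would tilt things only slightly toward oxygen at C6. The forecaster expected that the path forming C3-C6 and O8-C9 would have the lower barrier. It guessed a size for the gap as well.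

I fix the convention for energies: unless something else is named, an energy here is an electronic energy at ωB97M-V/def2-TZVP on geometries from B3LYP-D3(BJ)/def2-SVP in the gas phase and a barrier is counted from the separated molecules. On the ranking of the two paths, the blind forecast that the substituted carbon at oxygen path would have the lower barrier holds: the barrier in electronic energy above the separated molecules at ωB97M-V/def2-TZVP//B3LYP-D3(BJ)/def2-SVP in the gas phase on the substituted carbon at carbon path, 13.4 kcal/mol, is higher than that on the substituted carbon at oxygen path, 11.2 kcal/mol. The blind forecast of 2.0 kcal/mol for the gap by which the substituted carbon at oxygen path would lie below the other, both barriers taken in electronic energy above the separated molecules at ωB97M-V/def2-TZVP//B3LYP-D3(BJ)/def2-SVP in the gas phase, came out 0.2 kcal/mol too small, which counts as a hit.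

Next I go to the saddle points, and I need one definition for that. Bond orders are Wiberg bond orders in the IAO basis, at B3LYP-D3(BJ)/def2-SVP. At each saddle point the reacting atoms form a ring of five atoms. I begin with the substituted carbon at carbon path. Its saddle point has lengths of 2.20 Å for C3-C9 and 2.09 Å for O8-C6 at the transition state of the substituted carbon at carbon path. C3-C9 has covered 33% of the way to its product bond order, and O8-C6 has covered 31% of the way to its product bond order. I commit to that reading: at the transition state of the substituted carbon at carbon path, C3-C9 and O8-C6 are about equally far along.

Then I turn to the substituted carbon at oxygen path. Its saddle point has lengths of 2.17 Å for C3-C6 and 2.15 Å for O8-C9 at the transition state of the substituted carbon at oxygen path. C3-C6 has covered 35% of the way to its product bond order, and O8-C9 has covered 28% of the way to its product bond order.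

Where do these saddle points stand on their paths? The transition state is early in both paths.

Now I set the two barriers side by side. The barrier in electronic energy above the separated molecules at ωB97M-V/def2-TZVP//B3LYP-D3(BJ)/def2-SVP in the gas phase of the substituted carbon at carbon path lies 2.2 kcal/mol above that of the substituted carbon at oxygen path. The substituted carbon at oxygen path is favoured over the substituted carbon at carbon path, of the paths computed.

What about the two products? The reaction energy in electronic energy between the separate, relaxed molecules of the two sides at ωB97M-V/def2-TZVP//B3LYP-D3(BJ)/def2-SVP in the gas phase on the substituted carbon at carbon path, -50.2 kcal/mol, is higher than that on the substituted carbon at oxygen path, -52.0 kcal/mol.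

I look at the barriers once more: the barrier in electronic energy above the separated molecules at B3LYP-D3(BJ)/def2-SVP in the gas phase on the substituted carbon at carbon path, 7.7 kcal/mol, is higher than that on the substituted carbon at oxygen path, 5.4 kcal/mol.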